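Student: What happens to `C[C:7]1=[C:3](C)O[CH2:1][CH2:4][NH:6]1` when C1 moves over to C3, and how high is the climb?

Tutor: Start with what a forecaster thought on seeing only the drawn structures. The forecaster pictured the step as a shift of a saturated carbon from one neighbour to another. It reasoned that nothing about the step would be favourable. A three-membered ring would have to be built, and a species with separated formal charges would arise with no surroundings to steady it. The forecaster judged that the oxygen on the migrating carbon and the methyl groups could help only slightly. Against that it expected the cost of parting an unactivated carbon-carbon single bond to weigh heavily, so the forecaster expected a very tall barrier. The forecaster argued that the product should lie so high that the saddle point would look like it. It therefore expected a late transition state, with the new bond already fairly short and the old bond considerably stretched.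

Now read the structures yourself. In the reactant, written with labels as `C[C:3]1=[C:7](C)[NH:6][CH2:4][CH2:1]O1`, a six-membered ring holds an oxygen and a nitrogen. C1 is a methylene group between the ring oxygen and C4, and C4 is bonded to N6. In the product `C[C@:3]1(/[C:7](C)=[NH+:6]\[CH2-:4])O[CH2:1]1`, C1 is joined to C3 and still to the oxygen, so a three-membered ring stands there. C1-C3 forms and C1-C4 breaks. C4 is left as a terminal methylene with a formal negative charge, next to a formally positive N6.

We can go on to the geometry of the saddle point. The old bond starts as C1-C4 at 1.53 Å at the reactant end of the path. The optimised saddle point has C1-C3 at 1.91 Å at the transition state. The forecast of 1.95 Å for C1-C3 came out 0.04 Å too long, which counts as a hit. The other distance appears as C1-C4 at 2.63 Å. On that bond, the forecast of 2.25 Å for C1-C4 came out 0.38 Å too short.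

Before asking how far the bonds have come, a word on definitions: the charges are IAO charges and the bond orders are of Wiberg's kind, in the IAO basis, at B3LYP-D3(BJ)/def2-SVP. By that count, C1-C3 has made 50% of its change in bond order at the transition state, and C1-C4 has made 67% of its change in bond order. On average the two forming and breaking bonds stand at 59% of their change in bond order. As for where the saddle point lies along the path, the blind forecast that the transition state would be late does not hold: the transition state is central. In addition, the path has a single stage.

That leaves the energy. A convention comes with it: energies are given in electronic energy at ωB97M-V/def2-TZVP//B3LYP-D3(BJ)/def2-SVP in the gas phase, unless something else is named, and a barrier is counted from the minimum at the reactant end of the path. The product end is reached with a reaction energy in electronic energy between the minima at the two ends of the path at ωB97M-V/def2-TZVP//B3LYP-D3(BJ)/def2-SVP in the gas phase that comes to 59.7 kcal/mol. For the climb itself the calculation finds a barrier in electronic energy above the minimum at the reactant end of the path at ωB97M-V/def2-TZVP//B3LYP-D3(BJ)/def2-SVP in the gas phase that comes to 91.2 kcal/mol. Concerning its height, the blind forecast of 68.0 kcal/mol for the barrier in electronic energy above the minimum at the reactant end of the path at ωB97M-V/def2-TZVP//B3LYP-D3(BJ)/def2-SVP in the gas phase came out 23.2 kcal/mol too low.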